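`C[C:8]1=[C:9](c2ccc(C#N)cc2)[CH2:6]O[CH2:7]1`

C7 and C6 flank the ring oxygen, and each carries a hydrogen that will leave, H7 on C7 and H6 on C6. C7 is joined to C8, which bears a methyl group. C6 is joined to C9, which bears a phenyl ring with a cyano group opposite its point of attachment. C8 and C9 share the ring's double bond. The step as drawn is `C[C:8]1=[C:9](c2ccc(C#N)cc2)[CH2:6]O[CH2:7]1>>C[c:8]1[c:9](-c2ccc(C#N)cc2)[cH:6]o[cH:7]1.[H][H]`.

The step drawn here, read from left to right, is a loss of dihydrogen from a five-membered ring (a 1,4-elimination across the ring).

Which bonds change? The C7-H7 and H6-C6 bonds break, and H6-H7 forms. C6-C9 and C8-C7 gain double-bond character, and C9-C8 drops to a single bond.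

What should the energies look like from the structures alone? The forecaster reasoned that the two hydrogens must move toward each other on one face of the ring and that the carbon-hydrogen bonds are fairly strong. The forecaster reasoned that a furan ring would only partly repay the trade of two carbon-hydrogen bonds for one hydrogen-hydrogen bond. It expected the step to climb in electronic energy, with the barrier standing well above that climb.

How high is the barrier? Barriers are counted from the reactant at its lowest located minimum; unless something else is named they are given in electronic energy, in the gas phase, at ωB97M-V/def2-TZVP//B3LYP-D3(BJ)/def2-SVP. The calculation arrives at a barrier of 54.0 kcal/mol in electronic energy above the reactant at its lowest located minimum at ωB97M-V/def2-TZVP//B3LYP-D3(BJ)/def2-SVP in the gas phase. The blind forecast of 56.0 kcal/mol for the barrier in electronic energy above the reactant at its lowest located minimum at ωB97M-V/def2-TZVP//B3LYP-D3(BJ)/def2-SVP in the gas phase lies 2.0 kcal/mol over the calculated value and counts as a hit.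

Does the kind of energy move that figure? With zero-point energy the saddle point stands at a barrier of 49.4 kcal/mol in electronic energy with zero-point energy above the reactant at its lowest located minimum at ωB97M-V/def2-TZVP//B3LYP-D3(BJ)/def2-SVP in the gas phase. Enthalpy brings a barrier of 48.9 kcal/mol in enthalpy above the reactant at its lowest located minimum at ωB97M-V/def2-TZVP//B3LYP-D3(BJ)/def2-SVP in the gas phase. Free energy comes next, with a barrier of 50.0 kcal/mol in free energy (harmonic, 1 atm) above the reactant at its lowest located minimum at ωB97M-V/def2-TZVP//B3LYP-D3(BJ)/def2-SVP in the gas phase. Treating the low modes after Grimme gives a barrier of 49.9 kcal/mol in free energy (low modes after Grimme, 1 atm) above the reactant at its lowest located minimum at ωB97M-V/def2-TZVP//B3LYP-D3(BJ)/def2-SVP in the gas phase.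

The standard state of a free energy for dissolved species is a fixed concentration of each species, in place of a fixed gas pressure. Referred to that state, the harmonic treatment gives a barrier of 50.0 kcal/mol in free energy (harmonic, 1 M) above the reactant at its lowest located minimum at ωB97M-V/def2-TZVP//B3LYP-D3(BJ)/def2-SVP in the gas phase. The treatment after Grimme gives a barrier of 49.9 kcal/mol in free energy (low modes after Grimme, 1 M) above the reactant at its lowest located minimum at ωB97M-V/def2-TZVP//B3LYP-D3(BJ)/def2-SVP in the gas phase.

What happens when the geometries stay and the level of theory changes? The barrier in electronic energy above the reactant at its lowest located minimum in the gas phase, always with the saddle point and the minima on both sides as optimised at B3LYP-D3(BJ)/def2-SVP, comes to 51.0 kcal/mol at B3LYP-D3(BJ)/def2-SVP, 51.0 kcal/mol at PBE0-D3(BJ)/def2-TZVP, 54.3 kcal/mol at ωB97X-D/def2-SVP and 54.0 kcal/mol at ωB97M-V/def2-TZVP. Set against the geometry's own level, in electronic energy in the gas phase, the change from B3LYP-D3(BJ)/def2-SVP to PBE0-D3(BJ)/def2-TZVP//B3LYP-D3(BJ)/def2-SVP moves the barrier, counted from the reactant at its lowest located minimum, by 0.0 kcal/mol, which counts as about the same. In electronic energy in the gas phase, the change from B3LYP-D3(BJ)/def2-SVP to ωB97X-D/def2-SVP//B3LYP-D3(BJ)/def2-SVP raises the barrier, counted from the reactant at its lowest located minimum, by 3.3 kcal/mol.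

Where does the step lead? The path ends with a reaction energy in electronic energy between the minima at the two ends of the path at B3LYP-D3(BJ)/def2-SVP in the gas phase that comes to 13.1 kcal/mol. The same minima have a reaction energy in electronic energy between the minima at the two ends of the path at ωB97M-V/def2-TZVP//B3LYP-D3(BJ)/def2-SVP in the gas phase that comes to 14.5 kcal/mol. The separate molecules have a reaction energy in electronic energy between the separate, relaxed molecules of the two sides at ωB97M-V/def2-TZVP//B3LYP-D3(BJ)/def2-SVP in the gas phase that comes to 15.6 kcal/mol. The blind forecast of 13.0 kcal/mol for the reaction energy in electronic energy between the separate, relaxed molecules of the two sides at ωB97M-V/def2-TZVP//B3LYP-D3(BJ)/def2-SVP in the gas phase lies 2.6 kcal/mol under the calculated value.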